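Which bonds have to be made and which broken, by their atom labels, in `CC(C)(C)[C:4](=[O:1])[CH-:7][N+:8]#[C:9]c1cccc(Cl)c1>>CC(C)(C)[c:4]1[o:1][c:9](-c2cccc(Cl)c2)[n:8][cH:7]1`? One bond is new on the right, C9-O1, and it closes a ring. No link between two atoms is gone on the right; the other differences lie in how the existing links are drawn.

As drawn, from left to right, this step is a ring closure of a C-acyl nitrile ylide to an oxazole.

What are the two molecules? On the left stands an open molecule with a carbonyl group made of C4 and O1. Bonded to that carbonyl carbon is C7, which carries a formal negative charge, and N8, which carries a formal positive charge, is triple-bonded to C9. The two charges cancel, so the molecule is neutral overall. On the right stands an oxazole, with a five-membered ring and no formal charge.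

How do the drawn bonds differ between the two sides? C4-O1 drops to a single bond. C7-C4 rises to a double bond. C9-N8, a triple bond on the left, is a double bond of the ring on the right, in the drawing with alternating bonds.

What sits at the reacting atoms? C4 bears a tert-butyl group, C9 a meta-chlorophenyl group, and C7 one hydrogen.

In this class one molecule becomes another; a reaction energy here is the product side's energy less the reactant side's, taken between the reactant and the product, each at its lowest located minimum; the level is B3LYP-D3(BJ)/def2-SVP in the gas phase, for geometries and harmonic frequencies too; ideal gases, 1 atm for each species, 298.15 K: so the free energies are defined; the entropy term is the step's change of entropy times minus the temperature, and entropy that is lost gives that term a plus sign.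

The electronic reaction energy of this step, -42.6 kcal/mol, becomes -37.0 kcal/mol in free energy: the correction amounts to +5.6 kcal/mol.

The correction splits into +1.5 kcal/mol from zero-point energy and thermal enthalpy and +4.1 kcal/mol from the entropy term.

Leaving the class aside and counting all 17,607 computed steps in which one molecule becomes another, none larger than 26 non-hydrogen atoms, the correction has a median of +0.1 kcal/mol, and four in five lie between -1.6 kcal/mol and +3.1 kcal/mol; for a step whose class is not counted, that gives the rule by the count of molecules: the electronic reaction energy as it stands, margin 3.0 kcal/mol.

Narrowed to this class (54 counted steps) the median correction is +4.0 kcal/mol and four in five fall between +2.9 kcal/mol and +4.7 kcal/mol; this step's own correction lies over that range.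

The class's rule gives a further step's reaction energy in free energy as its electronic reaction energy plus 4.0 kcal/mol, and its margin is 1.1 kcal/mol (that range's widest reach from the median: at least four in five of the counted corrections are inside that margin); a margin here is on the correction alone, not on the reaction energy's own accuracy.

Here the rule by the count of molecules leaves -42.6 kcal/mol as it stands, and the calculation gives -37.0 kcal/mol: a gap of 5.6 kcal/mol, outside that rule's margin of 3.0 kcal/mol.

The class's rule yields -42.6 kcal/mol plus 4.0 kcal/mol, that is -38.6 kcal/mol, and leaves 1.6 kcal/mol to the computed -37.0 kcal/mol: outside the class's margin of 1.1 kcal/mol; of the two the class's rule lands nearer. For steps of this kind the more reliable ωB97M-V/def2-TZVP puts the electronic reaction energy about 8 kcal/mol lower than B3LYP-D3(BJ)/def2-SVP does, which would make it about -51 kcal/mol for this step.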